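Read from the drawing, `C[C:6]#[N+:2][N-:5][CH:10]=[C:8](C)[CH3:7]>>C/[CH:6]=[N:2]/[N:5]=[CH:10]\[C:8](C)=[CH2:7]` carries a methyl group on C6 at one end of the chain and, at the other end, two methyl groups on C8, one of them C7; C10 bears one hydrogen and stands between N5 and C8.

As drawn, from left to right, this step is a [1,6] shift of hydrogen from a methyl group, cis to the dipole on the far carbon of the vinyl group, to the nitrile carbon of an N-vinyl nitrile imine, giving an azine. This shift is one of two rival steps of this nitrile imine, and this calculation does not show it to beat the other, ring closure to a 4H-pyrazole.

In the nitrile imine on the left, a triple bond joins C6 to N2, which bears the positive charge; N5 bears the negative charge, and C10 is double-bonded to C8. In the azine on the right, H7-C6 is a new bond and H7-C7 is gone: H7 passes from C7 to C6. C6 now bears the former H7 beside its methyl group, and C7 is a methylene end. C7-C8 rises to a double bond, C10-N5 rises to a double bond, and C8-C10 drops to a single bond. N2-C6 is a double bond in the azine, and neither nitrogen bears a charge.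

Electronic energies in the gas phase are used throughout; by reaction energy is meant the difference between the reactant and the product, each at its lowest located minimum; one set of geometries, optimised at B3LYP-D3(BJ)/def2-SVP, serves both levels. This step's reaction energy is -17.2 kcal/mol at B3LYP-D3(BJ)/def2-SVP and -18.5 kcal/mol at B3LYP-D3(BJ)/def2-TZVP: a shift of -1.3 kcal/mol. In this class, with 99 steps counted, the shift has a median of -1.4 kcal/mol, eight of ten from -1.9 kcal/mol to -0.7 kcal/mol; this step, one of those counted, lies inside that span. For a further step in this class, the estimate of the reaction energy at B3LYP-D3(BJ)/def2-TZVP is the value at B3LYP-D3(BJ)/def2-SVP less 1.4 kcal/mol, give or take 0.7 kcal/mol, that span's farthest reach from its median; what the margin covers is the shift's spread among the counted steps, not the error of either level. This step by the rule: -17.2 kcal/mol less 1.4 kcal/mol comes to -18.6 kcal/mol; the calculation at B3LYP-D3(BJ)/def2-TZVP has -18.5 kcal/mol, a gap of 0.1 kcal/mol, inside the margin; the rule aside, 1.3 kcal/mol separates the value at B3LYP-D3(BJ)/def2-SVP from the value at B3LYP-D3(BJ)/def2-TZVP.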